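`Fc1cc(F)cc([C:3](c2cc(F)cc(F)c2)=[O+:9][O-:5])c1.[OH2:1]`

Two aryl rings sit on C3, the reacting carbon of `Fc1cc(F)cc([C:3](c2cc(F)cc(F)c2)=[O+:9][O-:5])c1`, and each ring bears fluorine atoms at both positions meta to its link with C3, with hydrogen at both ortho positions; the other reactant is water, `[OH2:1]`, and the product is `Fc1cc(F)cc([C:3](c2cc(F)cc(F)c2)([O:9][OH:5])[OH:1])c1`. The step drawn here, read from left to right, is an addition of the O-H bond of a single water or alcohol molecule across a carbonyl oxide, computed in the gas phase. In the carbonyl oxide, C3 carries three groups: the two rings and O9, which is joined to it by a double bond. O9 bears a formal positive charge and is bonded in turn to the terminal oxygen O5, which bears a formal negative charge and has no hydrogen. Water contributes O1 with its two hydrogens, one of them named H1. The product side holds one neutral molecule, with no formal charges. Two bonds are new: C3-O1 forms, and O5-H1 forms. One bond breaks: O1-H1 is lost, and H1 passes from O1 to O5. C3-O9 drops to a single bond. C3 now carries four singly bonded groups: the two rings, O1 and O9. O1 is the oxygen of a hydroxyl group on C3. O5 belongs to a hydroperoxy group, joined through O9 to C3 and with H1 at its end. The energies are electronic, in the gas phase; the geometries come from B3LYP-D3(BJ)/def2-SVP and stay the same at both levels; each reaction energy is taken between the separate, relaxed molecules of the two sides. From B3LYP-D3(BJ)/def2-SVP to B3LYP-D3(BJ)/def2-TZVP this step's reaction energy goes from -42.9 kcal/mol to -34.1 kcal/mol: a shift of +8.8 kcal/mol. Among the 95 steps counted for this class, the shift has a median of +8.8 kcal/mol, eight of ten from +6.6 kcal/mol to +10.3 kcal/mol; this step, one of those counted, lies inside that span. For a further step of this class, the reaction energy at B3LYP-D3(BJ)/def2-TZVP is estimated as the one at B3LYP-D3(BJ)/def2-SVP plus 8.8 kcal/mol, with a margin of 2.2 kcal/mol, as far as that span reaches from the median; what the margin covers is the shift's spread among the counted steps, not the error of either level. Worked on this step, -42.9 kcal/mol plus 8.8 kcal/mol makes -34.1 kcal/mol: the value at B3LYP-D3(BJ)/def2-TZVP, to the tenth. On the same geometries the more reliable ωB97M-V/def2-TZVP gives this step a reaction energy of -45.7 kcal/mol.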